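`C[C@H:7]1[CH:6]=[C:2](C2CC2)[CH2:5][C:4]1=[O:3]`

To see which bonds are made and broken around C4, take the step as drawn: `C[C@H:7]1[CH:6]=[C:2](C2CC2)[CH2:5][C:4]1=[O:3]>>C/[CH:7]=[CH:6]\[C:2](C1CC1)=[CH2:5].[C-:4]#[O+:3]`. C7-C4 breaks and C5-C4 breaks, and C4 leaves with O3 as carbon monoxide. The making lies in C7-C6 and C2-C5, each of which rises to a double bond, and in C4-O3, which rises to a triple bond, while C6-C2 drops to a single bond. The ring as drawn has five atoms, C7, C6, C2, C5 and C4, with the methyl group on C7 and the cyclopropyl group on C2.

The step drawn here, read from left to right, is a cheletropic loss of carbon monoxide from a cyclic ketone to a diene.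

The saddle point and the minima on both sides were optimised at B3LYP-D3(BJ)/def2-SVP, and each other level here is a single point on those geometries. How high is the barrier to breaking both ring bonds at C4? How far apart do the numbers stand from one level to the next for this one saddle point? And what does the reaction energy come to on the same structures?

Barriers are counted from the reactant at its lowest located minimum; unless something else is named they are given in electronic energy, in the gas phase, at B3LYP-D3(BJ)/def2-SVP. The starting figure for this ketone is a barrier of 57.1 kcal/mol in electronic energy above the reactant at its lowest located minimum at B3LYP-D3(BJ)/def2-SVP in the gas phase. With the structures left untouched, the calculation arrives at a barrier of 56.9 kcal/mol in electronic energy above the reactant at its lowest located minimum at B3LYP/6-31G(d)//B3LYP-D3(BJ)/def2-SVP in the gas phase. Next on the same structures comes a barrier of 64.6 kcal/mol in electronic energy above the reactant at its lowest located minimum at PBE0-D3(BJ)/def2-SVP//B3LYP-D3(BJ)/def2-SVP in the gas phase. The step then shows a barrier of 66.2 kcal/mol in electronic energy above the reactant at its lowest located minimum at ωB97X-D/def2-SVP//B3LYP-D3(BJ)/def2-SVP in the gas phase. The series of barriers closes with a barrier of 62.4 kcal/mol in electronic energy above the reactant at its lowest located minimum at ωB97X-D/def2-TZVP//B3LYP-D3(BJ)/def2-SVP in the gas phase.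

Now the reaction energies, for the change from the ketone to the diene `C=C(/C=C\C)C1CC1` and carbon monoxide. Starting again from the geometry's own level, the step has a reaction energy in electronic energy between the separate, relaxed molecules of the two sides at B3LYP-D3(BJ)/def2-SVP in the gas phase that comes to 31.7 kcal/mol. The next entry is a reaction energy in electronic energy between the separate, relaxed molecules of the two sides at B3LYP/6-31G(d)//B3LYP-D3(BJ)/def2-SVP in the gas phase that comes to 28.2 kcal/mol. After that stands a reaction energy in electronic energy between the separate, relaxed molecules of the two sides at PBE0-D3(BJ)/def2-SVP//B3LYP-D3(BJ)/def2-SVP in the gas phase that comes to 41.9 kcal/mol. The calculation continues with a reaction energy in electronic energy between the separate, relaxed molecules of the two sides at ωB97X-D/def2-SVP//B3LYP-D3(BJ)/def2-SVP in the gas phase that comes to 35.7 kcal/mol. The series for the overall change closes with a reaction energy in electronic energy between the separate, relaxed molecules of the two sides at ωB97X-D/def2-TZVP//B3LYP-D3(BJ)/def2-SVP in the gas phase that comes to 29.5 kcal/mol.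

Back to the barrier on the same geometries, and to the shift at each of the other levels. Set against B3LYP-D3(BJ)/def2-SVP, B3LYP/6-31G(d)//B3LYP-D3(BJ)/def2-SVP moves the barrier, counted from the reactant at its lowest located minimum, by 0.2 kcal/mol, which counts as about the same, both in electronic energy in the gas phase. Next, set against B3LYP-D3(BJ)/def2-SVP, PBE0-D3(BJ)/def2-SVP//B3LYP-D3(BJ)/def2-SVP raises the barrier, counted from the reactant at its lowest located minimum, by 7.4 kcal/mol, both in electronic energy in the gas phase. Then, set against B3LYP-D3(BJ)/def2-SVP, ωB97X-D/def2-SVP//B3LYP-D3(BJ)/def2-SVP raises the barrier, counted from the reactant at its lowest located minimum, by 9.1 kcal/mol, both in electronic energy in the gas phase. Finally, set against B3LYP-D3(BJ)/def2-SVP, ωB97X-D/def2-TZVP//B3LYP-D3(BJ)/def2-SVP raises the barrier, counted from the reactant at its lowest located minimum, by 5.3 kcal/mol, both in electronic energy in the gas phase.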